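The groups on the reacting atoms can be read straight from the drawn reaction, `C/[N:9]=[CH:5]\O.C=[CH:1][N:2](C)C>>C=[CH:1][N:9](C)[CH:5](O)[N:2](C)C`. The imidic acid `C/[N:9]=[CH:5]\O` has a methyl group on N9, while its carbon C5 bears a hydroxyl group and one hydrogen, and a double bond joins C5 to N9. The enamine `C=[CH:1][N:2](C)C` has two methyl groups on its nitrogen N2, which is also bonded to C1; C1 bears one hydrogen and is joined by a carbon-carbon double bond to a terminal methylene group. Every atom in these structures is drawn without a formal charge. This step joins the two molecules into a single product. By its class are meant the steps of two public data sets, computed anew, that share its pattern of bonds formed, broken and changed in order between the same elements. In the step, the enamine nitrogen N2 becomes attached to C5 of the imidic acid, and the vinyl group that N2 carried passes to N9. Bond by bond, N2-C5 forms and C1-N9 forms. N2-C1 breaks. C5-N9 drops to a single bond. Two bonds form and one breaks, and the remaining change is one of bond order. At the saddle point the reacting atoms C1, N2, C5 and N9 form a ring of four atoms, and the four bonds just named are the sides of that ring. What is new in the product, `C=[CH:1][N:9](C)[CH:5](O)[N:2](C)C`, is C5 as a saturated carbon bearing two nitrogens, the hydroxyl group and one hydrogen, and N9 as an amine nitrogen bearing the vinyl group, its methyl group and C5. Both barriers are electronic energies in the gas phase, counted from the separated molecules, on geometries from B3LYP-D3(BJ)/def2-SVP. 59.9 kcal/mol at B3LYP/def2-SVP, 51.5 kcal/mol at B3LYP-D3(BJ)/def2-SVP: this step's barrier moves by -8.4 kcal/mol between the two. That move has a median of -6.7 kcal/mol in its class (106 steps computed alike) and runs from -8.1 kcal/mol to -5.1 kcal/mol in eight of ten: this step lies under the lower end of that span. Add the class's median to a barrier at B3LYP/def2-SVP: in eight of ten or more of these steps the sum lay within 1.6 kcal/mol of the barrier at B3LYP-D3(BJ)/def2-SVP; on a next step of the class allow for as much. This step's own sum, 53.2 kcal/mol, misses its barrier at B3LYP-D3(BJ)/def2-SVP by 1.7 kcal/mol: more than the allowance; taken as it is, the barrier at B3LYP/def2-SVP misses that at B3LYP-D3(BJ)/def2-SVP by 8.4 kcal/mol; this step is one of the 106 steps counted.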